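`C[CH2:4][OH:6].FC(F)(F)Oc1cccc([CH:9]=[O:2])c1`

Start with what stands on the reacting atoms. In the alcohol, C4 carries a methyl group, the hydrogen H4 and the oxygen O6, and O6 carries the hydrogen H6. In the aldehyde, C9 is double-bonded to O2 and stands on a benzene ring, with a trifluoromethoxy group in the meta position. Written out, the step is `C[CH2:4][OH:6].FC(F)(F)Oc1cccc([CH:9]=[O:2])c1>>C[CH:4]=[O:6].FC(F)(F)Oc1cccc([CH2:9][OH:2])c1`.

As drawn, from left to right, this step is an uncatalysed transfer of two hydrogens from an alcohol to a carbonyl group.

Reading the drawing, H4-C9 and H6-O2 form, while H4-C4 and O6-H6 break. C4-O6 rises to a double bond and C9-O2 drops to a single bond.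

The saddle point and the minima on both sides were optimised at B3LYP-D3(BJ)/def2-SVP in gas phase, and every other level here is a single point on those structures. Anyone planning around this step has two open questions. How high is the saddle point? And what does each other level do to that figure?

Unless something else is named, an energy here is an electronic energy at B3LYP-D3(BJ)/def2-SVP in the gas phase and a barrier is counted from the complex of the two partners.

Start with the two levels that share their functional with the geometry's own level and change the basis set. Going from B3LYP-D3(BJ)/def2-SVP to B3LYP/6-31G(d)//B3LYP-D3(BJ)/def2-SVP, in electronic energy in the gas phase, raises the barrier, counted from the complex of the two partners, by 4.4 kcal/mol (this shift includes the effect of dropping the dispersion correction). With the dispersion term on that same basis set, going from B3LYP-D3(BJ)/def2-SVP to B3LYP-D3(BJ)/6-31G(d)//B3LYP-D3(BJ)/def2-SVP, in electronic energy in the gas phase, raises the barrier, counted from the complex of the two partners, by 2.7 kcal/mol. Next comes another functional on another basis set: going from B3LYP-D3(BJ)/def2-SVP to M06-2X/6-311+G(d,p)//B3LYP-D3(BJ)/def2-SVP, in electronic energy in the gas phase, raises the barrier, counted from the complex of the two partners, by 2.5 kcal/mol. Then come two further functionals on one shared basis set. For the first of them, going from B3LYP-D3(BJ)/def2-SVP to PBE0-D3(BJ)/def2-TZVP//B3LYP-D3(BJ)/def2-SVP, in electronic energy in the gas phase, lowers the barrier, counted from the complex of the two partners, by 3.7 kcal/mol. For the second, going from B3LYP-D3(BJ)/def2-SVP to ωB97M-V/def2-TZVP//B3LYP-D3(BJ)/def2-SVP, in electronic energy in the gas phase, raises the barrier, counted from the complex of the two partners, by 3.5 kcal/mol.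

Now the barriers themselves, in that same order.

Keeping the structures of the saddle point and of the minima on both sides as B3LYP-D3(BJ)/def2-SVP gave them, the barrier in electronic energy above the complex of the two partners in the gas phase is 32.7 kcal/mol at B3LYP-D3(BJ)/def2-SVP, 37.1 kcal/mol at B3LYP/6-31G(d), 35.4 kcal/mol at B3LYP-D3(BJ)/6-31G(d), 35.2 kcal/mol at M06-2X/6-311+G(d,p), 29.0 kcal/mol at PBE0-D3(BJ)/def2-TZVP and 36.2 kcal/mol at ωB97M-V/def2-TZVP.

One more question remains: how much energy separates the two ends of the path, from the complex of ethanol and the aldehyde to the pair of products? The geometry's own level has a 3.4 kcal/mol reaction energy at B3LYP-D3(BJ)/def2-SVP in the gas phase, in electronic energy, between the minima at the two ends of the path. Taking the levels in the same order, the next one has a 3.9 kcal/mol reaction energy at B3LYP/6-31G(d)//B3LYP-D3(BJ)/def2-SVP in the gas phase, in electronic energy, between the minima at the two ends of the path. Behind it stands a 3.8 kcal/mol reaction energy at B3LYP-D3(BJ)/6-31G(d)//B3LYP-D3(BJ)/def2-SVP in the gas phase, in electronic energy, between the minima at the two ends of the path. Then comes a 1.7 kcal/mol reaction energy at M06-2X/6-311+G(d,p)//B3LYP-D3(BJ)/def2-SVP in the gas phase, in electronic energy, between the minima at the two ends of the path. Next in line is a 2.3 kcal/mol reaction energy at PBE0-D3(BJ)/def2-TZVP//B3LYP-D3(BJ)/def2-SVP in the gas phase, in electronic energy, between the minima at the two ends of the path. The last of the six has a 1.6 kcal/mol reaction energy at ωB97M-V/def2-TZVP//B3LYP-D3(BJ)/def2-SVP in the gas phase, in electronic energy, between the minima at the two ends of the path.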